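In `COC(OC)[C@@H:1]1[CH:2]=[CH:8][CH:6]=[CH:3]1>>COC(OC)[C:1]1=[CH:2][CH:8]=[CH:6][CH2:3]1`, H1-C3 forms. H1-C1 breaks in the same step. As drawn, from left to right, this step is a [1,5]-sigmatropic hydrogen shift. The reactant is a cyclopentadiene with a five-membered carbon ring: C1, C2, C8, C6 and C3 in sequence, with C3 bonded back to C1. C1 is the one saturated ring atom. It bears H1 and a dimethoxymethyl group, a carbon that carries one hydrogen and two methoxy groups. The two ring double bonds are C2-C8 and C6-C3, and the single bond C8-C6 joins them. C3, the atom that receives H1, is a direct ring neighbour of C1. In the reactant it is a doubly bonded carbon with one hydrogen of its own and no further group. The substituent therefore stands on the atom that gives up H1, and the atom that receives H1 carries none. C2, C8 and C6 each bear one hydrogen on both sides of the arrow and no other group. In the product, the former H1 is bound to C3, which is now the saturated ring atom: a methylene carbon holding the former H1 beside the hydrogen it already had. C1 has lost H1, keeps the dimethoxymethyl group and is now a doubly bonded ring carbon. The hydrogen's move reorganises the ring bonds. C1-C2 rises to a double bond and C8-C6 rises to a double bond, while C2-C8 drops to a single bond and C6-C3 drops to a single bond. The product is thus again a cyclopentadiene, an isomer of the reactant, with its double bonds at C1-C2 and C8-C6 and the single bond C2-C8 between them. The five-membered ring stays closed throughout, and neither structure carries a formal charge. The two methoxy groups stand one carbon away from C1, and none of the bonds of the dimethoxymethyl group is among those that change. Every change lies in the ring and in the two bonds to H1, and all of them belong to the same step. A bond's progress is the share made of its change in Wiberg bond order from end to end of the path; the energies, electronic, in the gas phase, at B3LYP-D3(BJ)/def2-SVP, count from the minimum at the reactant end of the path. The barrier comes to 24.5 kcal/mol, the reaction energy to -1.8 kcal/mol. The saddle point in numbers: H1-C3 1.32 Å (bond order 0.43) and H1-C1 1.31 Å (bond order 0.43). There the two forming and breaking bonds have come 50% of their way on the mean; in its class, 508 steps computed alike, the median is 49% and eight of ten lie between 47% and 51%: this step lies at the upper edge of that span, within a point of its end. Of these steps the half with a reaction energy of -3.4 kcal/mol or under has its saddle points at a median of 49%, the other half at 50%: within a point of each other: in this class the two halves do not part; this step is of the half with the higher reaction energies. Its class beside two others computed alike, in the order of their median reaction energies; each gives that median and the median of how far the bonds have come at the saddle points: a loss of carbon dioxide from a dioxazolone to an isocyanate (the Lossen type), 65 steps: -46.0 kcal/mol, 45%; a cycloreversion of a primary ozonide to a carbonyl oxide and a carbonyl compound, 32 steps: -10.1 kcal/mol, 54%; this step's class, 508 steps: -3.4 kcal/mol, 49%. On a next step of this step's class allow for 2 points to either side of the class's median: eight of ten or more of its steps lie within that.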